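`C=CC[N+:2](=[CH2:5])[O-:8].CO/[CH:1]=[CH:6]/C>>C=CC[N:2]1[CH2:5][C@@H:1](OC)[C@H:6](C)[O:8]1`

`C=CC[N+:2](=[CH2:5])[O-:8].C/[CH:6]=[CH:1]/C(F)(F)F>>C=CC[N:2]1[CH2:5][C@@H:1](C(F)(F)F)[C@H:6](C)[O:8]1`

Read from left to right, both reactions drawn here are of one class: each is a 1,3-dipolar cycloaddition of a nitrone to an alkene.

The methoxy member and the trifluoromethyl member share one nitrone and one pattern of bonding. In that nitrone, N2 carries an allyl group, a double bond to the methylene carbon C5, and the oxygen O8; N2 bears the formal positive charge and O8 the formal negative charge. The alkene partner in each member has a double bond between C1 and C6, and C6 carries a methyl group. Two bonds form: C5-C1 and O8-C6. C5-N2 drops to a single bond, and C1-C6 drops to a single bond. The formal charges on N2 and O8 are absent from the drawn products. The one group that is changed stands on C1: a methoxy group, bound through its oxygen, in the methoxy member, and a trifluoromethyl group, bound through its carbon, in the trifluoromethyl member. C1 is itself a reacting atom: it gains the new bond to C5. Each product is an isoxazolidine, a saturated ring of five atoms running N2, C5, C1, C6, O8. N2 keeps the allyl group, whose carbon-carbon double bond is drawn unchanged, and C6 keeps the methyl group. C1 and C6 are stereocentres in both products.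

At 1.0 kcal/mol or less a gap counts as too close to call; both kinds of energy rest on the geometries computed at B3LYP-D3(BJ)/def2-SVP, and the harmonic frequencies are computed there too; a barrier means, for both members, the height above the separated molecules; every barrier below is computed at B3LYP-D3(BJ)/def2-SVP in the gas phase; the free energies are for 298.15 K, each molecule taken as an ideal gas at 1 atm; the free energy, unlike the electronic energy, counts that two separate molecules give up free motion to reach one saddle point. Each member's transition state is the endo one; the exo paths are not compared here. Endo and exo go by the alkene's methyl group here, and not by its trifluoromethyl or ether group.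

The methoxy member comes to a barrier of 13.9 kcal/mol in electronic energy, the trifluoromethyl member to one of 6.0 kcal/mol; between the two lies a gap of 7.9 kcal/mol, the trifluoromethyl member being the lower.

The barriers in free energy are 28.0 kcal/mol for the methoxy member and 21.1 kcal/mol for the trifluoromethyl member: the trifluoromethyl member has the lower one, by 6.9 kcal/mol.

Between electronic energy and free energy the two barriers move by +14.1 kcal/mol (the methoxy member) and +15.1 kcal/mol (the trifluoromethyl member); the gap between the two, counted as the trifluoromethyl member's barrier less the methoxy member's, changes from -7.9 kcal/mol to -6.9 kcal/mol, by 1.0 kcal/mol.

Across 161 counted pairs of 208 reactions in this class, a gap moves by 0.5 kcal/mol in the median where a barrier moves by 14.5 kcal/mol (sizes alone), and by 0.8 kcal/mol or less in eight pairs of ten; counted over the 97 pairs whose gap is called in electronic energy: the same order in free energy in 80, the other order in none, too close to call in 17; this pair is among those counted.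

With a further pair of the class in view, carry the gap over from electronic energy to free energy unchanged and allow 0.8 kcal/mol, which covers eight cases of ten; against a gap's 0.5 kcal/mol, a barrier's own median move is 14.5 kcal/mol: twice as much or more; these numbers are on the change of the kind of energy alone, not on how true the harmonic treatment is.

This pair's gap moves by 1.0 kcal/mol, beyond the 0.8 kcal/mol that eight of ten keep; the pair's order holds: the trifluoromethyl member has the lower barrier in electronic energy and in free energy.

How often such an estimate holds was counted on some computed cases of the class; for further cases it may hold less often.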